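Which bonds have to be made and broken in `C[CH:4]=[N+:5]=[N-:9].C/[N:1]=[CH:8]/CC(F)(F)F>>C[C@H:4]1[N:5]=[N:9][N:1](C)[C@H:8]1CC(F)(F)F`, and how high is the barrier of this step?

The step drawn here, read from left to right, is a 1,3-dipolar cycloaddition of a diazo compound to an imine.

Let us take the bonds one at a time. C4-C8 forms, joining the two carbons, and N9-N1 forms, joining the end nitrogen of the diazo compound to the imine nitrogen. Those are the two new bonds. Nothing is broken outright: no atom or group leaves, and every atom of both molecules ends up in the product. C4-N5 drops to a single bond, and C8-N1 drops to a single bond. N5-N9 is drawn as a double bond on both sides of the arrow.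

Now the two molecules, as drawn. In the diazo compound the reacting chain runs C4, N5, N9, with a methyl group and one hydrogen on C4. It carries a formal positive charge on the central N5 and a formal negative charge on the terminal N9. The imine has its double bond between N1 and C8. N1 bears a methyl group. C8 bears one hydrogen and a methylene that carries a trifluoromethyl group, so the three fluorines stand on a carbon two bonds from C8.

What is new in the product is a ring of five atoms, C4, N5, N9, N1 and C8, with no formal charges left. Its one double bond is N5-N9. C4 and C8 are now stereocentres, each drawn with a defined configuration.

Geometries from B3LYP-D3(BJ)/def2-SVP; on them electronic energies in the gas phase, barriers from the separated molecules. This step's barrier is 15.0 kcal/mol at B3LYP-D3(BJ)/def2-SVP and 18.1 kcal/mol at ωB97M-V/def2-TZVP: it moves by +3.1 kcal/mol. Its class, 61 steps computed alike, has a median of +3.1 kcal/mol for that change, with eight of ten from +2.0 kcal/mol to +4.2 kcal/mol: this step lies inside that span. A next step of this class computed alike: its barrier at B3LYP-D3(BJ)/def2-SVP plus the class's median, give or take 1.1 kcal/mol, is what to expect at ωB97M-V/def2-TZVP: it held in eight of ten or more of these steps. For this step the sum is 18.1 kcal/mol and the barrier at ωB97M-V/def2-TZVP 18.1 kcal/mol: 0.0 kcal/mol apart, within the allowance; taken as it is, the barrier at B3LYP-D3(BJ)/def2-SVP misses that at ωB97M-V/def2-TZVP by 3.1 kcal/mol; this step is one of the 61 steps counted.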